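What sits on and next to the reacting atoms can be read from the drawing: `O=[N+]([O-])[C:6]1=[C:1](C(F)(F)F)[C@H:3]2[CH2:9][CH2:7][C@@H:8]1[C:2](Cl)=[CH:11]2>>O=[N+]([O-])[c:6]1[cH:8][c:2](Cl)[cH:11][cH:3][c:1]1C(F)(F)F.[CH2:7]=[CH2:9]`. The step drawn here, read from left to right, is a retro-Diels-Alder loss of an alkene from a bicyclooctadiene to an arene.

Which groups stand at the reacting atoms? C3 and C8 are the two bridgehead carbons, each with one hydrogen, and C9 and C7 are methylene carbons joined to each other, C9 to C3 and C7 to C8. The neighbours of C3 on the other two bridges are C1, which carries the trifluoromethyl group, and C11, which carries a hydrogen. The neighbours of C8 on those bridges are C6, which carries the nitro group, and C2, which carries a chlorine.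

What does the reactant look like as a whole? Three two-carbon bridges link C3 and C8. C6 and C1 form one bridge through a double bond, C2 and C11 form another through a double bond, and C7 and C9 form the saturated third.

What stands on the product side? There are two molecules. One is a benzene ring with the nitro and trifluoromethyl groups on neighbouring carbons and the chlorine para to the trifluoromethyl group. The other is ethene, made of C7 and C9.

Which bonds are gone? C3-C9 breaks and C8-C7 breaks.

Which bonds are new? C7-C9 rises to a double bond. C3-C11, C3-C1, C2-C8 and C8-C6 gain double-bond character, and C6-C1 and C11-C2, drawn double in the reactant, become bonds of the arene ring.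

Each reaction energy is taken between the separate, relaxed molecules of the two sides; all energies are electronic energies in the gas phase; one set of geometries, optimised at B3LYP-D3(BJ)/def2-SVP, serves both levels. This step's reaction energy is 2.8 kcal/mol at M06-2X/def2-TZVP and 6.2 kcal/mol at ωB97M-V/def2-TZVP, a shift of +3.4 kcal/mol. In this class, with 174 steps counted, the shift has a median of +3.3 kcal/mol, eight of ten from +2.9 kcal/mol to +3.8 kcal/mol; among those counted, this step lies inside that span. For a further step in this class, add 3.3 kcal/mol to its reaction energy at M06-2X/def2-TZVP to estimate the one at ωB97M-V/def2-TZVP; 0.5 kcal/mol is the margin, as far as that span reaches from the median; such a margin covers the move from one level to the other and says nothing of the error left at the second. Applied to this step, the rule turns 2.8 kcal/mol into 6.1 kcal/mol (plus 3.3 kcal/mol); at ωB97M-V/def2-TZVP the calculation gives 6.2 kcal/mol; the two values lie 0.1 kcal/mol apart, inside the margin; the rule aside, 3.4 kcal/mol separates the value at M06-2X/def2-TZVP from the value at ωB97M-V/def2-TZVP.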